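`[CH:6]#[N+:7][S-:3].CC(C)[C:9]1=[CH:4]CCC1>>CC(C)[C@@:9]12CCC[C@@H:4]1[CH:6]=[N:7][S:3]2`

`[CH:6]#[N+:7][S-:3].c1cc([C:9]2=[CH:4]CCC2)ccn1>>c1cc([C@:9]23CCC[C@H:4]2[CH:6]=[N:7][S:3]3)ccn1`

One class holds both reactions shown: taken from left to right as drawn, either one is a 1,3-dipolar cycloaddition of a nitrile sulfide to an alkene.

Both reactions have one left-hand partner in common, the nitrile sulfide: the chain of C6, N7 and S3, with a hydrogen on C6, a positive formal charge on N7 and a negative formal charge on S3. The other left-hand partner is in both cases a cyclopentene whose ring double bond joins C4 to C9; C4 carries a hydrogen and C9 the group that differs. On the right-hand side of each reaction stands one molecule with two five-membered rings that share C4-C9: the carbocycle of the alkene and a ring of C4, C6, N7, S3 and C9. Two bonds are present there that the left-hand side does not have, C6-C4 and S3-C9. C4-C9 drops to a single bond. C6-N7, a triple bond on the left, is a double bond on the right, and the formal charges on N7 and S3 are gone. The group that differs is isopropyl in the isopropyl member and 4-pyridyl in the 4-pyridyl member, where the ring carbon opposite the pyridine nitrogen is the point of attachment. It sits on C9, an atom whose bonds change, on both sides: on the left at one end of the double bond, on the right on a ring-fusion carbon that also carries S3 and no hydrogen.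

The structures of reactants and products were optimised once, at B3LYP-D3(BJ)/def2-SVP, and both levels use them; the reaction energies compared are electronic ones, for the gas phase; one definition serves both members: right-hand side less left-hand side, taken between the separate, relaxed molecules of the two sides; lower means more negative or less positive, and a lower member is named only where the two differ by more than 1.0 kcal/mol. The isopropyl member has a reaction energy of -48.4 kcal/mol at M06-2X/def2-TZVP, the 4-pyridyl member one of -45.2 kcal/mol: the isopropyl member is lower in reaction energy by 3.2 kcal/mol. Taken at ωB97M-V/def2-TZVP, the reaction energy is -53.9 kcal/mol in the isopropyl member's case and -51.1 kcal/mol in the 4-pyridyl member's; the isopropyl member's reaction energy is the lower of the two, by 2.8 kcal/mol. The 4-pyridyl member's reaction energy less the isopropyl member's equals the energy of an exchange on paper, in which the 4-pyridyl member's reaction runs forwards and the isopropyl member's backwards. The shifts from M06-2X/def2-TZVP to ωB97M-V/def2-TZVP are -5.5 kcal/mol (the isopropyl member) and -5.9 kcal/mol (the 4-pyridyl member): the difference goes from +3.2 kcal/mol to +2.8 kcal/mol, a change of 0.4 kcal/mol. In this class, where 1,143 pairs of 638 reactions are counted, signs aside, the median is 6.0 kcal/mol for a reaction energy's shift and 0.4 kcal/mol for a difference's change, and 0.8 kcal/mol bounds the change in eight pairs out of ten; a lower member can be named at M06-2X/def2-TZVP in 896 pairs: at ωB97M-V/def2-TZVP the same member is lower in 829, the other in none, and the call is too close in 67; the pairs counted for the class include this pair. Given a further pair from this class, no correction is applied: the difference at M06-2X/def2-TZVP is taken over at ωB97M-V/def2-TZVP, and eight times out of ten that misses by 0.8 kcal/mol or less; of the 896 ranked pairs the ranking survives in 829; a difference changes by 0.4 kcal/mol in the median, a reaction energy on its own shifts by 6.0 kcal/mol: at least twice as much; the counts compare one setting with the other and give no verdict on either level. Carried over unchanged, this pair's difference would be off by 0.4 kcal/mol, within the 0.8 kcal/mol allowed; and the isopropyl member keeps the lower reaction energy from M06-2X/def2-TZVP to ωB97M-V/def2-TZVP.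

How often such an estimate holds was counted on some computed cases of the class; for further cases it may hold less often.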